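`O=[C:8]1[CH:5]=[C:2](Cl)[C@@H:7]1Oc1ccccc1`

Let us put both molecules on the board and read them slowly. Each is a four-membered ring that carries a ketone and a chlorine. The carbonyl carbon is C8, its neighbour C5 is double-bonded to C2, C2 bears the chlorine, and C7 closes the ring back to C8. The drawings differ at C7 alone: the phenoxy member `O=C1C=C(Cl)[C@@H]1Oc1ccccc1` has an oxygen of the phenoxy group there, and the 4-pyridyl member `O=C1C=C(Cl)[C@H]1c1ccncc1` has a ring carbon of the 4-pyridyl group. Everything else on the two rings is identical.

Which bonds do we watch? For the phenoxy member we write the step as `O=[C:8]1[CH:5]=[C:2](Cl)[C@@H:7]1Oc1ccccc1>>O=[C:8]=[CH:5]/[C:2](Cl)=[CH:7]/Oc1ccccc1`, and the 4-pyridyl member opens in the same way. C8-C7 breaks and the ring is gone. C8-C5 rises to a double bond, C2-C7 rises to a double bond, and C5-C2 drops to a single bond. The varied group stands directly on C7, an atom that loses a bond in this step.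

What would one expect from that position? The forecaster reasoned that the oxygen lone pair of the phenoxy group would feed the breaking bond during outward rotation. The forecaster judged that the 4-pyridyl group would act as an acceptor and would gain little from that rotation. The forecaster concluded that the phenoxy member would have the lower barrier, and it guessed a figure for the gap.

We need one convention for every energy on the board: the level is ωB97M-V/def2-TZVP//B3LYP-D3(BJ)/def2-SVP in the gas phase and the energies are given in electronic energy, unless something else is named; a barrier is counted from the reactant at its lowest located minimum. The blind forecast that the phenoxy member would have the lower barrier does not hold: the barrier in electronic energy above the reactant at its lowest located minimum at ωB97M-V/def2-TZVP//B3LYP-D3(BJ)/def2-SVP in the gas phase for the 4-pyridyl member, 23.2 kcal/mol, is lower than that for the phenoxy member, 24.3 kcal/mol. As for the size of the gap, the blind forecast of 6.0 kcal/mol for the gap by which the phenoxy member would lie below the other, both barriers taken in electronic energy above the reactant at its lowest located minimum at ωB97M-V/def2-TZVP//B3LYP-D3(BJ)/def2-SVP in the gas phase, came out 7.1 kcal/mol too large. Going from the phenoxy group to the 4-pyridyl group on C7, the barrier in electronic energy above the reactant at its lowest located minimum at ωB97M-V/def2-TZVP//B3LYP-D3(BJ)/def2-SVP in the gas phase of the 4-pyridyl member lies 1.1 kcal/mol below that of the phenoxy member.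

Now we put the two transition states next to each other and keep our eyes on the bonds. One note for the board before we do: the bond orders are of Wiberg's kind, in the IAO basis, at B3LYP-D3(BJ)/def2-SVP. The bond that has the varied group at one of its ends is C8-C7, and we ask how long it is in each structure. C8-C7 at the transition state of the phenoxy member, 2.10 Å, is shorter than that bond at the transition state of the 4-pyridyl member, 2.14 Å. Where do the two saddle points sit along the path? The transition state is central in both members.

And where does the step end, once the ring is open? The reaction energy in electronic energy between the separate, relaxed molecules of the two sides at ωB97M-V/def2-TZVP//B3LYP-D3(BJ)/def2-SVP in the gas phase for the phenoxy member, -0.8 kcal/mol, and that for the 4-pyridyl member, -1.6 kcal/mol, are about the same.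

We close by writing the barrier comparison once more, at the level of the geometries: the barrier in electronic energy above the reactant at its lowest located minimum at B3LYP-D3(BJ)/def2-SVP in the gas phase for the 4-pyridyl member, 18.1 kcal/mol, is lower than that for the phenoxy member, 19.9 kcal/mol.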